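In `CN(C)C(=O)[CH:8]=[N+:1]=[N-:4].C1CC1[C:5]#[CH:7]>>CN(C)C(=O)[C@H:8]1[N:1]=[N:4][C:5](C2CC2)=[CH:7]1` the dimethylamide group sits on C8, the carbon of the diazo unit, which also carries a hydrogen. The cyclopropyl ring sits on C5, the inner carbon of the triple bond, and C7 carries a hydrogen.

The step drawn here, read from left to right, is a 1,3-dipolar cycloaddition of a diazo compound to an alkyne.

Which bonds must change? C8-C7 and N4-C5 form. C8-N1 drops to a single bond, and C5-C7 drops from a triple to a double bond. The product holds a five-membered ring made of C8, N1, N4, C5 and C7.

How high should the climb be? The forecaster reasoned that the amide group on C8 would tame the dipole. It expected a barrier above those of unsubstituted diazo compounds. The forecaster assumed that the alkyne would bring no strong push from a matched pairing of donor and acceptor. It thought the nucleophilic diazo carbon should carry the reaction instead.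

How much energy should the step release? The forecaster reasoned that trading two pi bonds for two sigma bonds and a ring should be strongly downhill. It expected the lost amide conjugation to temper that release.

What does the calculation say of the climb? Unless the sentence names something else, read every energy as electronic energy at ωB97M-V/def2-TZVP on geometries from B3LYP-D3(BJ)/def2-SVP in the gas phase and every barrier as measured from the separated molecules. The saddle point stands at a barrier of 20.7 kcal/mol at ωB97M-V/def2-TZVP//B3LYP-D3(BJ)/def2-SVP in the gas phase, in electronic energy, above the separated molecules. The blind forecast of 19.0 kcal/mol for the barrier in electronic energy above the separated molecules at ωB97M-V/def2-TZVP//B3LYP-D3(BJ)/def2-SVP in the gas phase proved 1.7 kcal/mol too low, which counts as a hit.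

Does that figure stay put when the kind of energy changes? Zero-point energy is the vibrational energy that a molecule keeps even at absolute zero. With it the step shows a barrier of 21.9 kcal/mol at ωB97M-V/def2-TZVP//B3LYP-D3(BJ)/def2-SVP in the gas phase, in electronic energy with zero-point energy, above the separated molecules. Enthalpy comes next, with a barrier of 21.4 kcal/mol at ωB97M-V/def2-TZVP//B3LYP-D3(BJ)/def2-SVP in the gas phase, in enthalpy, above the separated molecules. Free energy then brings a barrier of 33.7 kcal/mol at ωB97M-V/def2-TZVP//B3LYP-D3(BJ)/def2-SVP in the gas phase, in free energy (harmonic, 1 atm), above the separated molecules. The Grimme treatment of the low modes gives a barrier of 35.1 kcal/mol at ωB97M-V/def2-TZVP//B3LYP-D3(BJ)/def2-SVP in the gas phase, in free energy (low modes after Grimme, 1 atm), above the separated molecules. A change of standard state leads to a barrier of 33.2 kcal/mol at ωB97M-V/def2-TZVP//B3LYP-D3(BJ)/def2-SVP in the gas phase, in free energy (low modes after Grimme, 1 M), above the separated molecules. The harmonic counterpart is a barrier of 31.9 kcal/mol at ωB97M-V/def2-TZVP//B3LYP-D3(BJ)/def2-SVP in the gas phase, in free energy (harmonic, 1 M), above the separated molecules.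

From where is the climb counted? The two partners also form a complex, and from that minimum the calculation has a barrier of 21.8 kcal/mol at ωB97M-V/def2-TZVP//B3LYP-D3(BJ)/def2-SVP in the gas phase, in electronic energy, above the complex of the two partners. The same zero in free energy yields a barrier of 24.2 kcal/mol at ωB97M-V/def2-TZVP//B3LYP-D3(BJ)/def2-SVP in the gas phase, in free energy (harmonic, 1 atm), above the complex of the two partners.

Where does the step lead? The path ends with a -48.7 kcal/mol reaction energy at ωB97M-V/def2-TZVP//B3LYP-D3(BJ)/def2-SVP in the gas phase, in electronic energy, between the minima at the two ends of the path. The geometry method gives a -45.0 kcal/mol reaction energy at B3LYP-D3(BJ)/def2-SVP in the gas phase, in electronic energy, between the minima at the two ends of the path. The step also has a -50.5 kcal/mol reaction energy at ωB97M-V/def2-TZVP//B3LYP-D3(BJ)/def2-SVP in the gas phase, in electronic energy, between the separate, relaxed molecules of the two sides. The blind forecast of -38.0 kcal/mol for the reaction energy in electronic energy between the separate, relaxed molecules of the two sides at ωB97M-V/def2-TZVP//B3LYP-D3(BJ)/def2-SVP in the gas phase proved 12.5 kcal/mol too high.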